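Student: When a paper quotes a barrier for this hydrogen shift, how much does the number depend on the level it was obtained at?

Tutor: Let us begin with the structures. The reactant `CC1=C(N)[CH2:5][C-:6]=[NH+:3]1` is a five-membered ring that holds one nitrogen. C5 is a ring methylene carbon, and H5 is one of its two hydrogens. On one side C5 is bonded to the ring carbon that bears the amino group; on the other side it is bonded to C6. C6 carries no hydrogen at all and is drawn with a negative formal charge. Its other neighbour is N3, which is drawn with a positive formal charge, bears a hydrogen of its own and is bonded onward to the ring carbon that bears the methyl group. In the product `Cc1c(N)[cH:5][cH:6][nH:3]1` both formal charges are gone, and C5 and C6 each hold one hydrogen.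

What has to happen, then, can be read directly. C5-H5 breaks and C6-H5 forms, and the hydrogen moves between two carbons that are bonded to each other. At the saddle point the reacting atoms H5, C5 and C6 form a ring of three atoms.

Now the questions. How high is the climb to that saddle point? How much does the number move when the level changes while the geometries stay as they were optimised? To speak about energies we need a convention: barriers are counted from the minimum at the reactant end of the path; unless something else is named they are given in electronic energy, in the gas phase, at B3LYP-D3(BJ)/def2-SVP.

For the three levels side by side, the calculation gives the following: the barrier in electronic energy above the minimum at the reactant end of the path in the gas phase, always with the saddle point and the minima on both sides as optimised at B3LYP-D3(BJ)/def2-SVP, comes to 17.1 kcal/mol at B3LYP-D3(BJ)/def2-SVP, 16.9 kcal/mol at B3LYP/def2-SVP and 17.4 kcal/mol at ωB97M-V/def2-TZVP.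

Two of these levels differ only by the dispersion term. What does that term do here? According to the calculation, at B3LYP-D3(BJ)/def2-SVP, in electronic energy, the D3(BJ) dispersion term moves the barrier, counted from the minimum at the reactant end of the path, by 0.1 kcal/mol, which counts as about the same.

The third level has another name altogether. For this change the calculation says that in electronic energy in the gas phase, the change from B3LYP-D3(BJ)/def2-SVP to ωB97M-V/def2-TZVP//B3LYP-D3(BJ)/def2-SVP moves the barrier, counted from the minimum at the reactant end of the path, by 0.4 kcal/mol, which counts as about the same.

And where does the path end? At the geometry's own level the calculation gives a reaction energy in electronic energy between the minima at the two ends of the path at B3LYP-D3(BJ)/def2-SVP in the gas phase that comes to -46.9 kcal/mol.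

With the dispersion term left out it gives a reaction energy in electronic energy between the minima at the two ends of the path at B3LYP/def2-SVP//B3LYP-D3(BJ)/def2-SVP in the gas phase that comes to -47.0 kcal/mol.

The remaining level gives a reaction energy in electronic energy between the minima at the two ends of the path at ωB97M-V/def2-TZVP//B3LYP-D3(BJ)/def2-SVP in the gas phase that comes to -43.9 kcal/mol.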